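As drawn, the reactant `C[C:4](=[C:3]=N)/[CH:9]=[CH:1]\O` is an open chain of four reacting carbons. C3 is the central carbon of a cumulated unit, doubly bonded to a terminal nitrogen that carries one hydrogen and doubly bonded to C4. C4 bears a methyl group and is singly bonded to C9. C9 carries a hydrogen and is doubly bonded to C1, and C1 bears the hydroxyl group. In the product `[H]/N=[C:3]1/[C:4](C)=[CH:9][CH:1]1O` the chain has become a four-membered carbocycle. The drawing shows what that requires. C1-C3 forms. C4-C3 drops to a single bond, C4-C9 rises to a double bond, and C1-C9 drops to a single bond. The nitrogen stays doubly bonded to C3 and ends up outside the ring, while the hydroxyl group remains on C1. At the transition state the reacting atoms form a ring of four atoms.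

From the structures alone, the forecaster reasoned that a closure with a single new bond would be one continuous pericyclic motion. It reasoned that the chain ends would turn while the pi density redistributes, and that bond formation and rehybridisation of the cumulated carbon would go on in the same stage. The hydroxyl group on one terminus and the nitrogen on the other were expected to give the closure a push-pull character, which should soften the barrier. The forecaster assumed that the new small ring would leave the reaction energy close to zero, so it expected the new bond to be roughly midway at the top and the transition state to be neither early nor late.

Two conventions are needed to follow the path: what follows is electronic energy at B3LYP-D3(BJ)/def2-SVP in the gas phase wherever nothing else is named, with each barrier counted from the minimum at the reactant end of the path, and bond orders are Wiberg bond orders in the IAO basis.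

The quantity to watch on the reactant side of the summit is the separation of the two chain ends: 26% into the stretch of the path in which the bonds change, the electronic energy at B3LYP-D3(BJ)/def2-SVP in the gas phase stands at 38.8 kcal/mol above the minimum at the reactant end of the path; C1-C3 is 2.29 Å long (bond order 0.27). What does the top of the path look like? There, 41% into that stretch the energy stands at 41.7 kcal/mol; C1-C3 is 2.17 Å long (bond order 0.43). For the height of the summit the calculation gives a barrier of 41.7 kcal/mol in electronic energy above the minimum at the reactant end of the path at B3LYP-D3(BJ)/def2-SVP in the gas phase. A single-point refinement on the same geometry yields a barrier of 42.4 kcal/mol in electronic energy above the minimum at the reactant end of the path at ωB97M-V/def2-TZVP//B3LYP-D3(BJ)/def2-SVP in the gas phase. On the height, the blind forecast of 27.0 kcal/mol for the barrier in electronic energy above the minimum at the reactant end of the path at B3LYP-D3(BJ)/def2-SVP in the gas phase was 14.7 kcal/mol too low.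

Where the summit lies among the bond changes is a separate matter: the blind forecast that the transition state would be central holds: judged by how far the bond changes have come, the transition state is central.

The remaining point of interest is near the product end, where the ring bond between the former chain ends can be inspected again: 95% into the stretch of the path in which the bonds change, the electronic energy at B3LYP-D3(BJ)/def2-SVP in the gas phase stands at 15.6 kcal/mol above the minimum at the reactant end of the path; C1-C3 is 1.72 Å long (bond order 0.85). With regard to the course of the path as a whole, the blind forecast that the path would run in one stage holds: along the path the bonds change in one stage.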